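The bonds at issue stand in `CC(=O)O[CH2:5][CH2:3][S@:8](C)=[O:7]>>CC(=O)O[CH:5]=[CH2:3].C[S:8][OH:7]`: H5-O7 is to be made, H5-C5 and C3-S8 are to be broken. As drawn, from left to right, this step is a sulfoxide syn elimination. The reactant `CC(=O)O[CH2:5][CH2:3][S@:8](C)=[O:7]` is a two-carbon chain with a heteroatom at each end. C5 carries the acetate oxygen, H5 and a further hydrogen; C3 carries two hydrogens and S8. S8 is the stereocentre of the reactant as drawn, bearing a methyl group and O7, with O7 joined to it by a double bond. H5 passes from C5 to O7. C3 leaves S8, and C5-C3 rises to a double bond. The product side holds two separate molecules. One is vinyl acetate, `[CH2:3]=[CH:5]OC(C)=O`, whose C5 carries the acetate oxygen and whose C3 is a methylene end. The other is methanesulfenic acid, `C[S:8][OH:7]`, in which S8 bears the methyl group and a single bond to O7, and O7 bears the former H5. All energies are electronic energies in the gas phase; both levels are run on one set of geometries, from B3LYP-D3(BJ)/def2-SVP; a reaction energy is the difference between the separate, relaxed molecules of the two sides. At B3LYP-D3(BJ)/def2-SVP this step's reaction energy is 11.1 kcal/mol; at B3LYP-D3(BJ)/def2-TZVP it is 16.7 kcal/mol; the shift is +5.6 kcal/mol. In this class, with 87 steps counted, shifts run from +2.9 kcal/mol to +6.2 kcal/mol in eight cases of ten, with a median of +5.3 kcal/mol; among those counted, this step lies inside that span. As to a further step of the class, add 5.3 kcal/mol to its reaction energy at B3LYP-D3(BJ)/def2-SVP to estimate the one at B3LYP-D3(BJ)/def2-TZVP, with a margin of 2.4 kcal/mol, as far as that span reaches from the median; the margin tells how well the one level can stand in for the other in this class, not how accurate either is. Applied to this step, the rule turns 11.1 kcal/mol into 16.4 kcal/mol (plus 5.3 kcal/mol); at B3LYP-D3(BJ)/def2-TZVP the calculation gives 16.7 kcal/mol; the two values lie 0.3 kcal/mol apart, inside the margin.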